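The step as drawn: `CC(C)[N:5]=[N+:3]=[N-:4].CC(=O)[C:9]#[CH:1]>>CC(=O)[c:9]1[n:5](C(C)C)[n:3][n:4][cH:1]1`. I start with the groups on the reacting atoms. N5 carries the isopropyl group and is bonded to N3. N3 is bonded to the terminal N4. In the other partner, C9 carries the acetyl group and C1 carries a hydrogen. C9 and C1 are joined by a triple bond. Two bonds form, N5-C9 and N4-C1. The product `CC(=O)c1cnnn1C(C)C` holds a five-membered ring. The step drawn here, read from left to right, is a 1,3-dipolar cycloaddition of an azide to an alkyne.

One saddle point lies on this path, and it can carry several barriers. How high is it? In which kind of energy? Counted from where? I fix a convention before I quote anything. Here the level is ωB97M-V/def2-TZVP//B3LYP-D3(BJ)/def2-SVP in the gas phase, energies are told in electronic energy and a barrier is measured from the separated molecules, save where something else is named.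

The calculation gives the step a 14.7 kcal/mol barrier above the separated molecules, in electronic energy at ωB97M-V/def2-TZVP//B3LYP-D3(BJ)/def2-SVP in the gas phase. That is my anchor. I keep the zero and go through the kinds of energy one at a time. Next comes a 15.8 kcal/mol barrier above the separated molecules, in electronic energy with zero-point energy at ωB97M-V/def2-TZVP//B3LYP-D3(BJ)/def2-SVP in the gas phase. Enthalpy is my next stop. Here I note a 15.3 kcal/mol barrier above the separated molecules, in enthalpy at ωB97M-V/def2-TZVP//B3LYP-D3(BJ)/def2-SVP in the gas phase. Free energy is the stop after that. I write down a 28.5 kcal/mol barrier above the separated molecules, in free energy (harmonic, 1 atm) at ωB97M-V/def2-TZVP//B3LYP-D3(BJ)/def2-SVP in the gas phase.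

The treatment after Grimme places each vibration's entropy between that of a harmonic oscillator and that of a free rotor, closer to the rotor the softer the vibration, while zero-point energy and enthalpy stay harmonic. That treatment gives the step a 29.1 kcal/mol barrier above the separated molecules, in free energy (low modes after Grimme, 1 atm) at ωB97M-V/def2-TZVP//B3LYP-D3(BJ)/def2-SVP in the gas phase.

Then the standard state. I change it and keep each treatment of the vibrations. The harmonic modes give a 26.6 kcal/mol barrier above the separated molecules, in free energy (harmonic, 1 M) at ωB97M-V/def2-TZVP//B3LYP-D3(BJ)/def2-SVP in the gas phase. The low modes give a 27.3 kcal/mol barrier above the separated molecules, in free energy (low modes after Grimme, 1 M) at ωB97M-V/def2-TZVP//B3LYP-D3(BJ)/def2-SVP in the gas phase.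

Now the zero itself. I have counted from the separated molecules so far. The two partners also form a complex. I move the zero there. The same saddle point now stands at a 20.9 kcal/mol barrier above the complex of the two partners, in electronic energy at ωB97M-V/def2-TZVP//B3LYP-D3(BJ)/def2-SVP in the gas phase. I keep this zero for the other kinds. Next comes a 21.0 kcal/mol barrier above the complex of the two partners, in electronic energy with zero-point energy at ωB97M-V/def2-TZVP//B3LYP-D3(BJ)/def2-SVP in the gas phase. I note a 20.1 kcal/mol barrier above the complex of the two partners, in enthalpy at ωB97M-V/def2-TZVP//B3LYP-D3(BJ)/def2-SVP in the gas phase. The harmonic modes give a 22.7 kcal/mol barrier above the complex of the two partners, in free energy (harmonic, 1 atm) at ωB97M-V/def2-TZVP//B3LYP-D3(BJ)/def2-SVP in the gas phase. The low modes give a 22.2 kcal/mol barrier above the complex of the two partners, in free energy (low modes after Grimme, 1 atm) at ωB97M-V/def2-TZVP//B3LYP-D3(BJ)/def2-SVP in the gas phase.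

How far apart do the two zeros lie? Counted from the complex of the two partners the barrier in electronic energy at B3LYP-D3(BJ)/def2-SVP in the gas phase is 8.8 kcal/mol higher than counted from the separated molecules. Keep basis-set superposition in mind: with a double-zeta basis, partners that sit close use each other's basis functions, so the complex and the saddle point both come out a few kcal/mol too low relative to the separated molecules.

Where does the step lead? The step has a reaction energy that comes to -72.2 kcal/mol between the minima at the two ends of the path, in electronic energy at B3LYP-D3(BJ)/def2-SVP in the gas phase. The path shows a reaction energy that comes to -73.5 kcal/mol between the minima at the two ends of the path, in electronic energy at ωB97M-V/def2-TZVP//B3LYP-D3(BJ)/def2-SVP in the gas phase.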